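The forecaster thought first of a shift of one nitrogen from one carbon to another across a bridging nitrogen. The starting structure is `[H]/N=[C:5](\[N:2]=[C:4](/C)N)[N:7](C)N` and the product is `C[C:4](N)([N:2]=[C:5]=N)[N:7](C)N`. As drawn, N7 carries a methyl group and an amino group. In the reactant it is attached to C5, the carbon that also bears the imino group. In the product it sits on C4, the carbon that bears a methyl group and an amino group. N7-C4 forms and N7-C5 breaks. The bridging atom N2 is bonded to both carbons throughout. C4-N2 drops to a single bond, and C5-N2 rises to a double bond. The reacting atoms N7, C5, N2 and C4 make up a ring of four atoms at the transition state.

The forecaster reasoned that such a four-membered arrangement would leave N7 partly bonded to both carbons at once. It reasoned that a migration within this ring would be poorly aligned with the pi system, so that the barrier should be high. The forecaster judged that the substituents would help little. It thought that C4 would be an unwilling acceptor of an incoming lone pair, while it thought that N7 would be a reasonably good nucleophile. The forecaster judged that the exchange of a delocalized framework for a cumulated unit and a saturated carbon would cost energy. From an energy-costing step through a four-centre geometry it inferred that the transition state should look like the product. The new bond was expected to be already fairly short there, and the old bond was expected to be stretched beyond its normal length.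

The geometry comes before the energy. The calculation locates a saddle point with a single imaginary frequency of 327i cm-1. At that point it gives lengths of 1.59 Å for N7-C4 and 1.89 Å for N7-C5 at the transition state. For reference, the calculation gives an N7-C5 distance of 1.39 Å at the reactant end of the path and an N7-C4 distance of 1.49 Å at the product end of the path. On the terms used next, by bond order is meant the Wiberg bond order in the IAO basis, by charge the IAO charge, at B3LYP-D3(BJ)/def2-SVP. The calculation then gives N7-C4 with a bond order of 0.80 at the transition state and N7-C5 with a bond order of 0.41. Expressed as progress, N7-C4 has covered 86% of the way to its product bond order, and N7-C5 has covered 64% of the way to its product bond order. The two bonds to the bridging nitrogen appear as C4-N2 with a bond order of 0.99 and C5-N2 with a bond order of 1.59. The motion along the reaction coordinate at the saddle point is a separate matter: of the stretching of the two forming and breaking bonds in the imaginary mode, N7-C5 makes up 95%.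

For the energies, the level is ωB97M-V/def2-TZVP//B3LYP-D3(BJ)/def2-SVP in the gas phase and the energies are given in electronic energy, unless something else is named; a barrier is counted from the minimum at the reactant end of the path. The calculation gives a 44.9 kcal/mol barrier in electronic energy above the minimum at the reactant end of the path at ωB97M-V/def2-TZVP//B3LYP-D3(BJ)/def2-SVP in the gas phase. Between the two minima it gives a reaction energy of 19.9 kcal/mol in electronic energy between the minima at the two ends of the path at ωB97M-V/def2-TZVP//B3LYP-D3(BJ)/def2-SVP in the gas phase.

The verdicts can be taken item by item. On the height of the barrier, the blind forecast of 40.0 kcal/mol for the barrier in electronic energy above the minimum at the reactant end of the path at ωB97M-V/def2-TZVP//B3LYP-D3(BJ)/def2-SVP in the gas phase came out 4.9 kcal/mol too low. On the position of the transition state along the path, the blind forecast that the transition state would be late holds: this is a late transition state. On the forming bond, the blind forecast of 1.85 Å for N7-C4 at the transition state came out 0.26 Å too long. On the breaking bond, the forecast of 1.95 Å for N7-C5 came out 0.06 Å too long, which counts as a hit.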